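Substituents sit on or beside the reacting atoms in `C[C:3]([CH:9]=[CH2:2])=[CH2:6].COC(=O)[C:4](F)=[CH2:7]>>COC(=O)[C@@:4]1(F)[CH2:2][CH:9]=[C:3](C)[CH2:6][CH2:7]1`. In the diene `[CH2:2]=[CH:9][C:3](=[CH2:6])C`, the methyl group stands on C3, directly beside the methylene end C6, whereas the other methylene end, C2, is attached to C9, which bears only hydrogen. In the dienophile `[CH2:7]=[C:4](F)C(=O)OC`, C4 carries both a fluorine atom and the methoxycarbonyl group, while its partner in the double bond, C7, is an unsubstituted methylene. As drawn, from left to right, this step is a Diels-Alder reaction.

Two bonds form, C2-C4 and C6-C7, and the drawn product `COC(=O)[C@@:4]1(F)[CH2:2][CH:9]=[C:3](C)[CH2:6][CH2:7]1` contains a six-membered carbocycle. C9-C3 rises to a double bond, while C2-C9, C3-C6 and C4-C7 each drop to a single bond. The case discussed here is the exo saddle point, in which the ester carbonyl group is s-cis to the C4-C7 double bond and the reacting atoms form a ring of six. This saddle point and the minima on both sides were optimised at B3LYP-D3(BJ)/def2-SVP, the geometry's own level, and each other level named below is a single point on those geometries. Two questions are open. How high is the barrier to this step, and how far does its value differ from one level to the next?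

The setting, unless another is named: electronic energy, B3LYP-D3(BJ)/def2-SVP, the gas phase, with a barrier measured from the separated molecules. For the climb to the saddle point, the calculation gives a barrier that comes to 12.5 kcal/mol above the separated molecules, in electronic energy at B3LYP-D3(BJ)/def2-SVP in the gas phase. A first single point returns a barrier that comes to 21.1 kcal/mol above the separated molecules, in electronic energy at B3LYP/6-31G(d)//B3LYP-D3(BJ)/def2-SVP in the gas phase. The remaining single point yields a barrier that comes to 12.3 kcal/mol above the separated molecules, in electronic energy at B3LYP-D3(BJ)/6-31G(d)//B3LYP-D3(BJ)/def2-SVP in the gas phase.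

Now the reaction energies. Between reactants and ring product, the geometry's own level gives a -48.4 kcal/mol reaction energy between the separate, relaxed molecules of the two sides, in electronic energy at B3LYP-D3(BJ)/def2-SVP in the gas phase. The first single point gives a -41.4 kcal/mol reaction energy between the separate, relaxed molecules of the two sides, in electronic energy at B3LYP/6-31G(d)//B3LYP-D3(BJ)/def2-SVP in the gas phase. The second gives a -48.3 kcal/mol reaction energy between the separate, relaxed molecules of the two sides, in electronic energy at B3LYP-D3(BJ)/6-31G(d)//B3LYP-D3(BJ)/def2-SVP in the gas phase.

How far does each single-point barrier lie from the value at the geometry's own level? From B3LYP-D3(BJ)/def2-SVP to B3LYP/6-31G(d)//B3LYP-D3(BJ)/def2-SVP the barrier, counted from the separated molecules, rises by 8.6 kcal/mol; both barriers are in electronic energy in the gas phase. Turning to the remaining single point, from B3LYP-D3(BJ)/def2-SVP to B3LYP-D3(BJ)/6-31G(d)//B3LYP-D3(BJ)/def2-SVP the barrier, counted from the separated molecules, moves by 0.2 kcal/mol: the two values count as about the same; both barriers are in electronic energy in the gas phase.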